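For the step `[H]/N=[C:4](\[C:7](=O)O)[CH:3](C)[OH:2]>>C[CH:3]=[C:4]=N.O=[C:7](O)[OH:2]`, in which C7-O2 has to be made and C7-C4 and C3-O2 have to be broken, what is the barrier in two kinds of calculation on one set of geometries, does this step go with the other steps of its class, and what is to be allowed for on a next step of that class? A class here gathers steps in which the same bonds change; in this step a carbon-oxygen bond forms, a carbon-carbon bond breaks, a carbon-oxygen bond breaks and a carbon-carbon single bond becomes a double bond; its fellow members are steps that start from one molecule, from two public data sets, recomputed here. Of a structure only the changing bonds, and which of them have an atom in common, decide on membership; 10 non-hydrogen atoms is the largest member's size.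

The reactant is one open-chain molecule, an imino acid with a hydroxyl group on the carbon next to the imine carbon. C4 is the imine carbon: it is double-bonded to a nitrogen that bears one hydrogen, and singly bonded to C3 and C7. C7 is the carbon of the carboxylic acid group, with its carbonyl oxygen and its hydroxyl group. C3 bears a methyl group, one hydrogen and the hydroxyl oxygen O2. At the saddle point the reacting atoms C3, C4, C7 and O2 form a ring of four atoms. The step gives two molecules. The new C7-O2 bond makes carbonic acid, in which C7 bears three oxygens. C3-C4 rises to a double bond, and the second product is a ketenimine: C4 now bears C3 and the nitrogen, each by a double bond, and C3 bears the methyl group and one hydrogen.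

Both barriers are electronic energies in the gas phase, counted from the minimum at the reactant end of the path, on geometries from B3LYP-D3(BJ)/def2-SVP. The barrier of this step: 77.7 kcal/mol at M06-2X/def2-TZVP; 74.7 kcal/mol at ωB97M-V/def2-TZVP; the move, -3.0 kcal/mol. Among the 343 steps of its class computed alike the median move is -2.2 kcal/mol; between -3.1 kcal/mol and -0.5 kcal/mol lie eight of ten: this step lies inside that span. Add the class's median to a barrier at M06-2X/def2-TZVP: in eight of ten or more of these steps the sum lay within 1.7 kcal/mol of the barrier at ωB97M-V/def2-TZVP; on a next step of the class allow for as much. If nothing is added, this step's barrier at M06-2X/def2-TZVP is 3.0 kcal/mol off the one at ωB97M-V/def2-TZVP; once the median is added the distance is 0.8 kcal/mol (the sum: 75.5 kcal/mol): within the allowance. This step is itself among the 343 steps counted.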